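`[CH:9]#[CH:5].C1CCC([S:3][OH:7])C1`

Two bonds have to be made and one broken, C9-H7 and C5-S3 against O7-H7, in `[CH:9]#[CH:5].C1CCC([S:3][OH:7])C1>>C1CCC([S@@:3]([CH:5]=[CH2:9])=[O:7])C1`. As drawn, from left to right, this step is a syn addition of a sulfenic acid to an alkyne over five centres, giving the vinyl sulfoxide. Acetylene supplies C9 and C5, joined by a triple bond, each carbon carrying one hydrogen. The other molecule is a sulfenic acid: its sulfur, S3, bears a cyclopentyl group and O7, and O7 bears H7. C9-C5 drops from a triple to a double bond. In the vinyl sulfoxide, C9 bears two hydrogens as a methylene end, C5 bears S3 and one hydrogen, and S3, now a stereocentre as drawn, carries O7 as a doubly bonded oxygen alongside C5 and the cyclopentyl group. Geometries from B3LYP-D3(BJ)/def2-SVP; on them electronic energies in the gas phase, barriers from the separated molecules. This step's barrier is 7.3 kcal/mol at B3LYP-D3(BJ)/def2-SVP and 13.1 kcal/mol at ωB97M-V/def2-TZVP: it moves by +5.8 kcal/mol. In its class 338 steps are computed alike, median move +6.1 kcal/mol; between +5.4 kcal/mol and +6.8 kcal/mol fall eight of ten moves: this step lies inside that span. Take the barrier at B3LYP-D3(BJ)/def2-SVP of a next step computed alike and add the median of its class; the barrier at ωB97M-V/def2-TZVP should lie within 0.7 kcal/mol of that: the sum lay that near in eight of ten or more of the steps counted. This step itself: 7.3 kcal/mol at B3LYP-D3(BJ)/def2-SVP against 13.1 kcal/mol at ωB97M-V/def2-TZVP, 5.8 kcal/mol apart; with the median added 13.4 kcal/mol, 0.3 kcal/mol apart: within the allowance. This step belongs to the 338 steps counted.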